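Right, the drawing comes first. The step as drawn is `Fc1ccc(/[CH:4]=[CH:5]/[CH:7]=[CH2:8])cc1.FC(F)[CH:1]=[O:3]>>Fc1ccc([C@H:4]2[CH:5]=[CH:7][CH2:8][C@@H:1](C(F)F)[O:3]2)cc1`. C4 carries the para-fluorophenyl ring. Its neighbour C5 carries one hydrogen, and C7 is likewise an inner carbon with one hydrogen. C8 is the methylene end of the four-carbon chain. On the other molecule, C1 is the aldehyde carbon. It carries the difluoromethyl group and one hydrogen, and O3 is its oxygen. So the two ends of the chain, C4 and C8, meet the two atoms of the carbonyl.

Now the bonds. Two bonds must form: C8-C1 and C4-O3. C1-O3 drops to a single bond. C5-C4 drops to a single bond, and so does C8-C7. C7-C5 rises to a double bond. The product holds a six-membered ring of O3, C1, C8, C7, C5 and C4. The step drawn here, read from left to right, is a hetero-Diels-Alder reaction of a diene with a heterodienophile. At the saddle point the reacting atoms form a ring of six atoms, and the shape is endo, with the difluoromethyl group as the reference group.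

I fix the structures next. The saddle point and the minima on both sides were optimised at B3LYP-D3(BJ)/def2-SVP. Every other level is a single point on those geometries.

Three questions are open. How high is the saddle point? How much energy does the whole step give back? How far do those two numbers differ from level to level?

Unless something else is named, barriers are counted from the separated molecules and given in electronic energy, in the gas phase, at B3LYP-D3(BJ)/def2-SVP. The calculation gives a 10.3 kcal/mol barrier at B3LYP-D3(BJ)/def2-SVP in the gas phase, in electronic energy, above the separated molecules. For the whole step I have a -29.9 kcal/mol reaction energy at B3LYP-D3(BJ)/def2-SVP in the gas phase, in electronic energy, between the separate, relaxed molecules of the two sides.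

Those are my reference numbers. I take the other levels one at a time. I keep the basis set and change the functional. This single point gives an 8.4 kcal/mol barrier at PBE0-D3(BJ)/def2-SVP//B3LYP-D3(BJ)/def2-SVP in the gas phase, in electronic energy, above the separated molecules. With it comes a -38.8 kcal/mol reaction energy at PBE0-D3(BJ)/def2-SVP//B3LYP-D3(BJ)/def2-SVP in the gas phase, in electronic energy, between the separate, relaxed molecules of the two sides. How far is that barrier from my reference? Set against B3LYP-D3(BJ)/def2-SVP, PBE0-D3(BJ)/def2-SVP//B3LYP-D3(BJ)/def2-SVP lowers the barrier, counted from the separated molecules, by 1.9 kcal/mol; both barriers are in electronic energy in the gas phase.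

Now I keep that functional and change the basis set. On the same structures I get an 11.8 kcal/mol barrier at PBE0-D3(BJ)/def2-TZVP//B3LYP-D3(BJ)/def2-SVP in the gas phase, in electronic energy, above the separated molecules. The whole step now stands at a -32.1 kcal/mol reaction energy at PBE0-D3(BJ)/def2-TZVP//B3LYP-D3(BJ)/def2-SVP in the gas phase, in electronic energy, between the separate, relaxed molecules of the two sides. Again I ask for the distance from my reference. Set against B3LYP-D3(BJ)/def2-SVP, PBE0-D3(BJ)/def2-TZVP//B3LYP-D3(BJ)/def2-SVP raises the barrier, counted from the separated molecules, by 1.5 kcal/mol; both barriers are in electronic energy in the gas phase.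

One level remains. I keep this basis set and change the functional once more. Here I find a 16.5 kcal/mol barrier at M06-2X/def2-TZVP//B3LYP-D3(BJ)/def2-SVP in the gas phase, in electronic energy, above the separated molecules. Next comes a -31.4 kcal/mol reaction energy at M06-2X/def2-TZVP//B3LYP-D3(BJ)/def2-SVP in the gas phase, in electronic energy, between the separate, relaxed molecules of the two sides. And the distance from my reference this time? Set against B3LYP-D3(BJ)/def2-SVP, M06-2X/def2-TZVP//B3LYP-D3(BJ)/def2-SVP raises the barrier, counted from the separated molecules, by 6.2 kcal/mol; both barriers are in electronic energy in the gas phase.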